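`[CH2:6]=[N+:3]=[N-:4].COB(OC)/[CH:5]=[CH:1]/C>>COB(OC)[C@@H:5]1[CH2:6][N:3]=[N:4][C@H:1]1C`

`[CH2:6]=[N+:3]=[N-:4].C/[CH:5]=[CH:1]/C>>C[C@H:5]1[CH2:6][N:3]=[N:4][C@@H:1]1C`

The two reactions drawn here belong to one class: read from left to right, each is a 1,3-dipolar cycloaddition of a diazo compound to an alkene.

The single change between the two structures is the group on C5: the dimethoxyboryl member carries there a boron atom bound to two methoxy groups, and the methyl member carries a methyl group. All else is common to the two reactions. One partner is diazomethane, a chain of C6, N3 and N4 with a formal positive charge on N3 and a formal negative charge on N4. The other is an alkene with its double bond between C5 and C1, drawn trans, and C1 bears a methyl group in each member. In both reactions two bonds form: C6-C5 joins the carbon of the diazo compound to C5, and N4-C1 joins its terminal nitrogen to C1. C6-N3 drops to a single bond, and so does C5-C1. The varied group thus stands directly on a reacting atom, one that gains a bond to C6. Each product is a pyrazoline, a five-membered ring of C5, C6, N3, N4 and C1, in which N3 and N4 are joined by a double bond and the formal charges are gone. The ring keeps the varied group on C5 and a methyl group on C1.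

The level and the medium stay the same throughout: B3LYP-D3(BJ)/def2-SVP, in the gas phase; either member's barrier starts from the separated molecules; each structure is optimised at B3LYP-D3(BJ)/def2-SVP, and the harmonic frequencies are computed on it at the same level; which barrier is the lower is said only for gaps over 1.0 kcal/mol; for the free energies every molecule counts as an ideal gas at 1 atm and 298.15 K; from two separated molecules a barrier in free energy also counts the free motion that is lost when the two move as one at the saddle point, which the electronic energy leaves out.

The dimethoxyboryl member comes to a barrier of 11.2 kcal/mol in electronic energy, the methyl member to one of 15.4 kcal/mol: the two lie 4.2 kcal/mol apart, and the dimethoxyboryl member has the lower barrier.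

In free energy, the dimethoxyboryl member has a barrier of 24.9 kcal/mol and the methyl member one of 28.2 kcal/mol; the dimethoxyboryl member's is the lower by 3.3 kcal/mol.

The dimethoxyboryl member's barrier moves by +13.7 kcal/mol from electronic energy to free energy, the methyl member's by +12.8 kcal/mol; the gap, the methyl member's barrier less the dimethoxyboryl member's, goes from +4.2 kcal/mol to +3.3 kcal/mol: a move of 0.9 kcal/mol.

For the 124 pairs counted in this class, which 143 reactions make up, 13.7 kcal/mol is the median size of a barrier's move and 0.5 kcal/mol that of a gap's; eight of ten gaps move by 1.0 kcal/mol or less; where the gap is called in electronic energy, in 103 pairs, the order holds in free energy in 100, turns in none and is too close to call in 3; this pair is among those counted.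

Turning to a further pair of the class, the gap in free energy is estimated as the gap in electronic energy, plus or minus 1.0 kcal/mol in eight cases of ten; a barrier by itself moves by 13.7 kcal/mol in the median, at least twice as far as a gap (0.5 kcal/mol); these numbers leave aside how near the harmonic treatment comes to the truth.

Here the gap moves by 0.9 kcal/mol, which is within the allowance of 1.0 kcal/mol; and the order stands: the lower barrier is the dimethoxyboryl member's in electronic energy and in free energy.

How often such an estimate holds was counted on some computed cases of the class; for further cases it may hold less often.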